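As drawn, both reactions start from the azide `CCN=[N+]=[N-]` and a terminal alkyne, and the two alkynes differ in one group. The 2-pyridyl member is `CC[N:5]=[N+:8]=[N-:7].c1ccc(C[C:4]#[CH:9])nc1>>CC[n:5]1[n:8][n:7][cH:9][c:4]1Cc1ccccn1`, and the trifluoromethyl member is `CC[N:5]=[N+:8]=[N-:7].FC(F)(F)C[C:4]#[CH:9]>>CC[n:5]1[n:8][n:7][cH:9][c:4]1CC(F)(F)F`. Two bonds form, N5-C4 and N7-C9. N5 carries the ethyl group, and C9 is the alkyne carbon that bears hydrogen. C4 bears a methylene, and that methylene carries the varied group: the 2-pyridyl ring in `[CH:9]#[C:4]Cc1ccccn1`, the trifluoromethyl group in `[CH:9]#[C:4]CC(F)(F)F`. The change therefore stands on neither of the atoms that gain a bond, but one saturated carbon away from C4.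

From the structures, the forecaster reasoned that the group would act on the barrier mainly through induction across the methylene. It expected the trifluoromethyl group to pull electron density out of the alkyne and to tighten the interaction with the azide. The 2-pyridyl ring was thought to be only weakly withdrawing through the methylene. The forecaster concluded that the trifluoromethyl member would have the lower barrier, and that the methylene would limit the gap.

Energies are given in electronic energy at ωB97M-V/def2-TZVP//B3LYP-D3(BJ)/def2-SVP in the gas phase and a barrier is counted from the separated molecules, unless something else is named. The blind forecast that the trifluoromethyl member would have the lower barrier does not hold: the barrier in electronic energy above the separated molecules at ωB97M-V/def2-TZVP//B3LYP-D3(BJ)/def2-SVP in the gas phase for the trifluoromethyl member, 18.9 kcal/mol, is higher than that for the 2-pyridyl member, 17.5 kcal/mol. On the size of the separation, the blind forecast of 1.2 kcal/mol for the gap by which the trifluoromethyl member would lie below the other, both barriers taken in electronic energy above the separated molecules at ωB97M-V/def2-TZVP//B3LYP-D3(BJ)/def2-SVP in the gas phase, came out 2.6 kcal/mol too large. Expressed from one member to the other, the barrier in electronic energy above the separated molecules at ωB97M-V/def2-TZVP//B3LYP-D3(BJ)/def2-SVP in the gas phase of the 2-pyridyl member lies 1.4 kcal/mol below that of the trifluoromethyl member.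

The transition states come next. Charges are IAO charges and bond orders are Wiberg bond orders in the IAO basis, at B3LYP-D3(BJ)/def2-SVP. C4 carries the methylene with the varied group. The next bond to ask about is N5-C4, then N7-C9. N7-C9 and N5-C4 are about equally far along at the transition state of the trifluoromethyl member, and at the transition state of the 2-pyridyl member, N7-C9 and N5-C4 are about equally far along. Along the path, the transition state is early in both members. The two members are about the same in the mean share of their change in bond order that the two forming bonds have made, the charge on N5, the charge on C9 and the synchronicity, all at the transition state.

The charge on C4 remains to be read for each member. The optimised structures show C4 with a charge of -0.02 e at the transition state of the trifluoromethyl member and C4 with a charge of 0.00 e at the transition state of the 2-pyridyl member. At the azide terminus, the charge on N7 at the transition state of the trifluoromethyl member, -0.15 e, is more positive than that at the transition state of the 2-pyridyl member, -0.18 e.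

Each path ends in a triazole, `CCn1nncc1Cc1ccccn1` for the 2-pyridyl member and `CCn1nncc1CC(F)(F)F` for the trifluoromethyl member. For these two end points, the reaction energy in electronic energy between the separate, relaxed molecules of the two sides at ωB97M-V/def2-TZVP//B3LYP-D3(BJ)/def2-SVP in the gas phase for the trifluoromethyl member, -76.1 kcal/mol, is higher than that for the 2-pyridyl member, -77.4 kcal/mol. Taken at the level of the geometries, the barrier in electronic energy above the separated molecules at B3LYP-D3(BJ)/def2-SVP in the gas phase for the trifluoromethyl member, 13.3 kcal/mol, is higher than that for the 2-pyridyl member, 10.9 kcal/mol.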